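Student: How much does the barrier of this step depend on the kind of calculation, and what should I allow for on the next step of its class?

Tutor: Let us go through it slowly, and start with the drawing: `C[C:9]#[N+:6][C-:8](Cl)[CH:1]=[CH2:7]>>C[C:9]1=[N:6][C:8](Cl)=[CH:1][CH2:7]1`. A methyl group sits on C9, and the only other neighbour of that carbon is N6, joined to it by a triple bond. N6 carries a positive formal charge and has two neighbours, C9 and C8. C8 carries a negative formal charge, and a chlorine atom sits on it. Its third neighbour is C1, which bears one hydrogen. C1 is doubly bonded to C7, a methylene end with two hydrogens. The reactant is therefore an open chain running C9, N6, C8, C1, C7, with the methyl group on one end of it and the chlorine atom on the middle atom.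

As drawn, from left to right, this step is a 1,5-electrocyclisation of a C-vinyl nitrile ylide.

Now look at the two ends of that chain, C9 and C7. C9-C7 forms, and this is the one new bond between atoms that were apart in the reactant. C1-C7 drops to a single bond. C8-C1 rises to a double bond. The formal charges on N6 and C8 are gone from the product. What is new in the product is a five-membered ring of C9, N6, C8, C1 and C7, in which C9 bears the methyl group and a double bond to N6, C8 bears the chlorine atom and a double bond to C1, and C7 is a ring methylene.

Electronic energies in the gas phase, barriers from the reactant at its lowest located minimum; both levels on geometries from B3LYP-D3(BJ)/def2-SVP.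

This step's barrier is 14.8 kcal/mol at B3LYP/def2-SVP and 13.5 kcal/mol at B3LYP-D3(BJ)/def2-SVP: it moves by -1.3 kcal/mol.

For that change the class's median is -0.8 kcal/mol over 39 steps computed alike; eight of ten lie between -1.5 kcal/mol and -0.2 kcal/mol; this step lies inside that span.

In eight of ten or more of these steps the class's median, added to the barrier at B3LYP/def2-SVP, gave the barrier at B3LYP-D3(BJ)/def2-SVP to within 0.7 kcal/mol: on a next step of the class computed alike allow for that much.

For this step the sum is 14.0 kcal/mol and the barrier at B3LYP-D3(BJ)/def2-SVP 13.5 kcal/mol: 0.5 kcal/mol apart, within the allowance; taken as it is, the barrier at B3LYP/def2-SVP misses that at B3LYP-D3(BJ)/def2-SVP by 1.3 kcal/mol; this step is itself among the 39 steps counted.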